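What do the structures themselves show, before any energy is asked for? The reaction as drawn is `O=[N+]([O-])c1cccc([C:3]#[CH:5])c1.C[S:8][OH:4]>>C[S@:8](/[CH:5]=[CH:3]/c1cccc([N+](=O)[O-])c1)=[O:4]`. C3 carries the benzene ring with its nitro group, and C5, the terminal carbon of the alkyne, carries one hydrogen. In the other molecule, S8 carries a methyl group and O4, and O4 carries H4. On the right of the arrow, C5 is bonded to S8, C3 carries the former H4, and the sulfur holds its oxygen by a double bond. So C3-H4 and C5-S8 form, and O4-H4 breaks. C3-C5 is drawn triple on the left and double on the right.

As drawn, from left to right, this step is a syn addition of a sulfenic acid to an alkyne over five centres, giving the vinyl sulfoxide.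

The drawing names the bonds and gives no height. What has to be known next? The origin of the structures, for one thing: the saddle point and the minima on both sides were optimised at B3LYP-D3(BJ)/def2-SVP, and every other level here is a single point on those structures. Two questions stay open. What are the barrier and the reaction energy, and how far do these numbers differ from level to level?

Barriers are counted from the separated molecules; unless something else is named they are given in electronic energy, in the gas phase, at B3LYP-D3(BJ)/def2-SVP. The calculation arrives at an 8.8 kcal/mol barrier in electronic energy above the separated molecules at B3LYP-D3(BJ)/def2-SVP in the gas phase. Across the whole step it has a reaction energy of -27.1 kcal/mol in electronic energy between the separate, relaxed molecules of the two sides at B3LYP-D3(BJ)/def2-SVP in the gas phase.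

Keep those structures and change the level: does the barrier stay where it was? One single point yields a 14.8 kcal/mol barrier in electronic energy above the separated molecules at B3LYP/6-31G(d)//B3LYP-D3(BJ)/def2-SVP in the gas phase. For the step as a whole, the same single point yields a reaction energy of -26.1 kcal/mol in electronic energy between the separate, relaxed molecules of the two sides at B3LYP/6-31G(d)//B3LYP-D3(BJ)/def2-SVP in the gas phase. What is the shift against the level of the geometry? Going from B3LYP-D3(BJ)/def2-SVP to B3LYP/6-31G(d)//B3LYP-D3(BJ)/def2-SVP, in electronic energy in the gas phase, raises the barrier, counted from the separated molecules, by 6.0 kcal/mol.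

Next in the series comes B3LYP-D3(BJ)/def2-TZVP. What does its single point say? It has a 10.4 kcal/mol barrier in electronic energy above the separated molecules at B3LYP-D3(BJ)/def2-TZVP//B3LYP-D3(BJ)/def2-SVP in the gas phase. The step then carries a reaction energy of -33.5 kcal/mol in electronic energy between the separate, relaxed molecules of the two sides at B3LYP-D3(BJ)/def2-TZVP//B3LYP-D3(BJ)/def2-SVP in the gas phase. And the shift? Going from B3LYP-D3(BJ)/def2-SVP to B3LYP-D3(BJ)/def2-TZVP//B3LYP-D3(BJ)/def2-SVP, in electronic energy in the gas phase, raises the barrier, counted from the separated molecules, by 1.6 kcal/mol.

Two levels remain. Taking them in turn, what stands at the saddle point? The calculation now comes to a 6.6 kcal/mol barrier in electronic energy above the separated molecules at PBE0-D3(BJ)/def2-TZVP//B3LYP-D3(BJ)/def2-SVP in the gas phase. The step carries a reaction energy of -38.8 kcal/mol in electronic energy between the separate, relaxed molecules of the two sides at PBE0-D3(BJ)/def2-TZVP//B3LYP-D3(BJ)/def2-SVP in the gas phase. Going from B3LYP-D3(BJ)/def2-SVP to PBE0-D3(BJ)/def2-TZVP//B3LYP-D3(BJ)/def2-SVP, in electronic energy in the gas phase, lowers the barrier, counted from the separated molecules, by 2.2 kcal/mol.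

What remains is the last level. Its single point has a 14.8 kcal/mol barrier in electronic energy above the separated molecules at M06-2X/def2-TZVP//B3LYP-D3(BJ)/def2-SVP in the gas phase. For the whole step it has a reaction energy of -29.0 kcal/mol in electronic energy between the separate, relaxed molecules of the two sides at M06-2X/def2-TZVP//B3LYP-D3(BJ)/def2-SVP in the gas phase. Going from B3LYP-D3(BJ)/def2-SVP to M06-2X/def2-TZVP//B3LYP-D3(BJ)/def2-SVP, in electronic energy in the gas phase, raises the barrier, counted from the separated molecules, by 6.0 kcal/mol.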